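Two reactions to hold side by side: `[CH:3]#[N+:7][NH-:5].CC(C)N(C)[C:2]#[N:9]>>CC(C)N(C)[c:2]1[nH:5][n:7][cH:3][n:9]1` and `[CH:3]#[N+:7][NH-:5].CCN(C)[C:2]#[N:9]>>CCN(C)[c:2]1[nH:5][n:7][cH:3][n:9]1`. Taken from left to right as drawn, the one reaction is a 1,3-dipolar cycloaddition of a nitrile imine to a cyano group and so is the other.

Shared by the isopropyl member and the ethyl member: the nitrile imine on the left-hand side, with C3 triple-bonded to N7 and N7 bonded to N5. C3 and N5 each carry one hydrogen, N7 has the formal positive charge and N5 the formal negative one. Its partner on the left is a molecule with a cyano group, C2 triple-bonded to N9, and C2 is bonded to an amine nitrogen that also bears a methyl group. Two molecules on the left, then, and one on the right: a ring of five atoms, running C2, N5, N7, C3, N9 and back to C2. The right-hand side has two bonds that the left-hand side lacks: C3-N9 and N5-C2. Gone are the two triple bonds, C3-N7 and N9-C2; each of those atom pairs stays joined, now by a ring bond. The group that differs is the remaining one on the amine nitrogen: isopropyl in the isopropyl member, ethyl in the ethyl member. That nitrogen separates the group from C2 on both sides, with C2 a cyano carbon on the left-hand side and a ring carbon on the right-hand side.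

One definition serves both members: right-hand side less left-hand side, taken between the separate, relaxed molecules of the two sides; the level B3LYP-D3(BJ)/def2-SVP and the gas phase are common to the four reaction energies; reaction energies are ranked with their signs, the more negative being the lower, and not ranked at 1.0 kcal/mol or less apart; the same structures, optimised at B3LYP-D3(BJ)/def2-SVP, are used for both kinds of energy, and the harmonic frequencies come from that level; free energy is meant at 298.15 K, with each molecule as an ideal gas at 1 atm; two molecules end as one in both reactions: translation and rotation are given up for vibration, a loss of entropy that the free energy counts and the electronic energy does not. In electronic energy the isopropyl member shows a reaction energy of -84.9 kcal/mol, the ethyl member one of -86.2 kcal/mol: a difference of 1.3 kcal/mol, and the ethyl member lies lower. Taken in free energy, the reaction energy is -65.9 kcal/mol in the isopropyl member's case and -66.9 kcal/mol in the ethyl member's; neither is named as the lower, since 1.0 kcal/mol is too close to call. On paper, the ethyl member's reaction forwards and the isopropyl member's backwards add up to an exchange, whose energy is the ethyl member's reaction energy less the isopropyl member's. The shifts from electronic energy to free energy are +19.0 kcal/mol (the isopropyl member) and +19.3 kcal/mol (the ethyl member); the difference was -1.3 kcal/mol and becomes -1.0 kcal/mol: a change of 0.3 kcal/mol. Within the class (30 counted pairs from 34 reactions), 0.4 kcal/mol is the median size of a difference's change, 19.2 kcal/mol that of a reaction energy's shift; in eight pairs out of ten the change is 1.1 kcal/mol or less; a lower member is named in electronic energy in 20 pairs; in free energy that member stays lower in 19, gives way in none, and the call is too close in 1; this pair is part of that count. On a further pair from this class, take the difference in free energy to be its value in electronic energy: within 1.1 kcal/mol of that value eight times out of ten; the lower member stays the lower in 19 of 20 pairs that can be ranked; for a single reaction energy the median shift is 19.2 kcal/mol, two times the difference's 0.4 kcal/mol or more; whether the harmonic treatment is right in itself, these counts do not say. This pair: a change of 0.3 kcal/mol in the difference, within the 1.1 kcal/mol that covers eight pairs in ten; and a ranking is possible in electronic energy (the ethyl member lower) but not in free energy.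

How often such an estimate holds was counted on some computed cases of the class; for further cases it may hold less often.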